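`[CH2:8]=[NH+:7][CH2-:6].C=[C:5]=[CH2:3]`

Notes to self on the ring where the bonds change: at the saddle point the reacting atoms C6, N7, C8, C3 and C5 form a ring of five atoms. The two partners are `[CH2:8]=[NH+:7][CH2-:6]` and `C=[C:5]=[CH2:3]`, and what comes out is `C=[C:5]1[CH2:3][CH2:8][NH:7][CH2:6]1`. Reading the drawn structures: C6 carries the formal negative charge, N7 the positive one, and C8 is the methylene end drawn with a double bond to N7. On the other molecule C5 is the central carbon, and C3 is one of its two methylene ends. C6-C5 forms and C8-C3 forms. C8-N7 drops to a single bond, and C3-C5 drops to a single bond. The other double bond at C5 stays as drawn and ends up outside the new ring as a methylene group.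

The saddle point and the minima on both sides were optimised at B3LYP-D3(BJ)/def2-SVP; the other levels are single points on those structures. Open questions for later: how high is the barrier at the geometry's own level, and which way does the number go at each other level?

Convention before any number: energies are given in electronic energy at B3LYP-D3(BJ)/def2-SVP in the gas phase, unless something else is named, and a barrier is counted from the separated molecules. For the geometry's own level the calculation finds a 0.5 kcal/mol barrier in electronic energy above the separated molecules at B3LYP-D3(BJ)/def2-SVP in the gas phase. Next in line is the same name minus its dispersion term, with a 5.9 kcal/mol barrier in electronic energy above the separated molecules at B3LYP/def2-SVP//B3LYP-D3(BJ)/def2-SVP in the gas phase. On what that term does here, at B3LYP-D3(BJ)/def2-SVP, in electronic energy, the D3(BJ) dispersion term lowers the barrier, counted from the separated molecules, by 5.4 kcal/mol. Then the remaining level, a single point again, comes out as a 2.7 kcal/mol barrier in electronic energy above the separated molecules at ωB97M-V/def2-TZVP//B3LYP-D3(BJ)/def2-SVP in the gas phase. As for the shift, set against B3LYP-D3(BJ)/def2-SVP, ωB97M-V/def2-TZVP//B3LYP-D3(BJ)/def2-SVP raises the barrier, counted from the separated molecules, by 2.2 kcal/mol, both in electronic energy in the gas phase.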